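`CC(=O)[N-:1]/[N+:5](C)=[N:6]/C.FC[C:4]#[CH:8]>>CC(=O)[N:1]1[N:5](C)[N:6](C)[C:4](CF)=[CH:8]1`

`COC(=O)[N-:1]/[N+:5](C)=[N:6]/C.FC[C:4]#[CH:8]>>COC(=O)[N:1]1[N:5](C)[N:6](C)[C:4](CF)=[CH:8]1`

Taken from left to right as drawn, each of the two reactions is a 1,3-dipolar cycloaddition of an azimine to an alkyne.

Both the acetyl member and the methoxycarbonyl member use the same alkyne and the same chain of three nitrogens. On the left-hand side of each stands the azimine, with N1, N5 and N6 in a row and a methyl group on N5 and another on N6. Beside it stands the terminal alkyne, whose C4 carries the fluoromethyl group and whose C8 carries a hydrogen. As drawn, N1 bears the negative charge, N5 bears the positive charge, and N5 and N6 share a double bond. On the right-hand side of each stands one molecule, a five-membered ring made of N1, N5, N6, C4 and C8. It has two bonds that the left-hand side lacks: N6-C4 and N1-C8. No bond is gone outright, and both formal charges have disappeared. N6-N5 drops to a single bond, and C4-C8 drops to a double bond. The one group that differs sits on N1, on both sides of the reaction: an acetyl group in the acetyl member, a methoxycarbonyl group in the methoxycarbonyl member. Its carbonyl carbon is bonded directly to N1, an atom that gains a new bond. From one group to the other, the methyl on that carbonyl carbon is swapped for a methoxy.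

The four numbers rest on the structures optimised at B3LYP-D3(BJ)/def2-SVP; only the level changes; the reaction energies stay electronic and in the gas phase; both reaction energies are defined alike: the difference between the separate, relaxed molecules of the two sides, with the left-hand side subtracted; two reaction energies within 1.0 kcal/mol of each other are too close to call; otherwise the more negative one is named as the lower.

At M06-2X/def2-TZVP the reaction energy of the acetyl member is -64.6 kcal/mol and that of the methoxycarbonyl member -63.3 kcal/mol; the difference comes to 1.3 kcal/mol, and the lower value belongs to the acetyl member.

Taken at ωB97M-V/def2-TZVP, the reaction energy is -67.2 kcal/mol in the acetyl member's case and -65.0 kcal/mol in the methoxycarbonyl member's; the two differ by 2.2 kcal/mol, with the acetyl member the lower.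

The methoxycarbonyl member's reaction energy less the acetyl member's equals the energy of an exchange on paper, in which the methoxycarbonyl member's reaction runs forwards and the acetyl member's backwards.

From M06-2X/def2-TZVP to ωB97M-V/def2-TZVP, -2.6 kcal/mol is the shift of the acetyl member's reaction energy and -1.7 kcal/mol that of the methoxycarbonyl member's; that takes the difference from +1.3 kcal/mol to +2.2 kcal/mol: a change of 0.9 kcal/mol.

From 390 reactions of this class 590 pairs were formed and counted: signs aside, the median is 2.8 kcal/mol for a reaction energy's shift and 0.3 kcal/mol for a difference's change, and 0.7 kcal/mol bounds the change in eight pairs out of ten; for the 488 pairs that can be ranked at M06-2X/def2-TZVP, the ranking at ωB97M-V/def2-TZVP is the same in 459, reversed in none and too close to call in 29; this pair was itself counted for the class.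

In the case of one more pair from this class, take the difference as it stands at M06-2X/def2-TZVP and use that value at ωB97M-V/def2-TZVP: eight pairs out of ten stay within 0.7 kcal/mol; in 459 of the 488 ranked pairs the lower member stays the same; a difference changes by 0.3 kcal/mol in the median, a reaction energy on its own shifts by 2.8 kcal/mol: at least twice as much; the accuracy of either level is not what these counts test.

In this pair the difference changes by 0.9 kcal/mol, outside the rule's 0.7 kcal/mol; the acetyl member stays the lower member, at M06-2X/def2-TZVP and at ωB97M-V/def2-TZVP.

How often such an estimate holds was counted on some computed cases of the class; for further cases it may hold less often.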